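The bonds to be made and broken are read from the labelled atoms of `[N-:5]=[N+:6]=[O:9].CO[C:7](C)=[CH2:8]>>CO[C@@:7]1(C)[O:9][N:6]=[N:5][CH2:8]1`. The step drawn here, read from left to right, is a 1,3-dipolar cycloaddition of nitrous oxide to an alkene. Nitrous oxide, `[N-:5]=[N+:6]=[O:9]`, is a chain of three atoms, N5, N6 and O9, drawn with a negative formal charge on N5 and a positive one on N6. The alkene `[CH2:8]=[C:7](C)OC` has its double bond between C7 and C8; C7 carries a methoxy group and a methyl group, and C8 is a methylene end. The product `CO[C@:7]1(C)[CH2:8][N:5]=[N:6][O:9]1` is one neutral molecule with a five-membered ring of C7, O9, N6, N5 and C8. Two bonds are new in it: O9-C7 joins the oxygen end of the chain to the substituted alkene carbon, and N5-C8 joins the nitrogen end to the methylene carbon. No drawn bond breaks outright. C7-C8 drops to a single bond, and O9-N6 drops to a single bond. The formal charges on N5 and N6 are gone, and the ring's double bond lies between N5 and N6. C7 is drawn as a stereocentre, bearing the methoxy group, the methyl group, O9 and C8. The geometries come from B3LYP-D3(BJ)/def2-SVP and stay the same at both levels; the energies are electronic, in the gas phase; each reaction energy is taken between the separate, relaxed molecules of the two sides. The reaction energy of this step is -3.9 kcal/mol at B3LYP/def2-SVP, -8.5 kcal/mol at B3LYP-D3(BJ)/def2-SVP, a shift of -4.6 kcal/mol. Among the 284 steps counted for this class, the median shift is -5.0 kcal/mol, with eight of ten between -6.1 kcal/mol and -4.0 kcal/mol; this step, one of those counted, lies inside that span. Given a further step of the class, take 5.0 kcal/mol off the value at B3LYP/def2-SVP, and the result estimates that step's reaction energy at B3LYP-D3(BJ)/def2-SVP, usually to within 1.1 kcal/mol, that span's farthest reach from its median; that margin is on the change of level alone. Worked on this step, -3.9 kcal/mol less 5.0 kcal/mol makes -8.9 kcal/mol, where B3LYP-D3(BJ)/def2-SVP gives -8.5 kcal/mol; the difference, 0.4 kcal/mol, is inside the margin; without the median shift the two values lie 4.6 kcal/mol apart.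

How often such an estimate holds was counted on some computed cases of the class; for further cases it may hold less often.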